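What sits on the reacting atoms? In `C=C[C:3](=[N+:8]=[N-:5])C(=O)OC` the carbon C3 carries a vinyl group and an ester group. C3 is doubly bonded to N8, and N8 is doubly bonded to the end nitrogen N5, with the formal positive charge on N8 and the formal negative charge on N5. In `C[C:7]#[C:4]Br` the triple bond runs between C7 and C4: C7 bears a methyl group and C4 bears a bromine atom. The open ends of the first molecule are C3 and N5, and those of the second are C7 and C4, so a five-membered ring can close in two ways.

Which bonds does each way make? On the bromo-bearing carbon at carbon path, C3-C4 and N5-C7 form, and the ring closes to `C=C[C@@:3]1(C(=O)OC)[N:8]=[N:5][C:7](C)=[C:4]1Br`. On the bromo-bearing carbon at nitrogen path, C3-C7 and N5-C4 form, and the ring closes to `C=C[C@@:3]1(C(=O)OC)[N:8]=[N:5][C:4](Br)=[C:7]1C`. In each product C3 is a ring carbon that keeps its vinyl and ester groups, C3-N8 is a single bond, and the C4-C7 triple bond has become a double bond. The bromine stands on the ring carbon bonded to C3 in the product of the bromo-bearing carbon at carbon path, and on the ring carbon bonded to N5 in the product of the other path.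

What would one expect from these groups? The forecaster reasoned that C3 would be the nucleophilic end of the dipole and N5 the electron-poor end. The forecaster reasoned that the bromine would pull electron density out of C4 and that C4 would then be the better partner for C3. The forecaster reasoned that the lone pairs of the bromine and the methyl group would make C7 the natural partner for N5. The forecaster thought that the large bromine would be an obstacle beside a carbon holding a vinyl and an ester group. The forecaster judged that this obstacle would cancel only part of the electronic preference. The forecaster expected that the bromo-bearing carbon at carbon path would have the lower barrier.

Now the barriers. The level is ωB97M-V/def2-TZVP//B3LYP-D3(BJ)/def2-SVP in the gas phase and the energies are given in electronic energy, unless something else is named; a barrier is counted from the separated molecules. The blind forecast that the bromo-bearing carbon at carbon path would have the lower barrier does not hold: the barrier in electronic energy above the separated molecules at ωB97M-V/def2-TZVP//B3LYP-D3(BJ)/def2-SVP in the gas phase on the bromo-bearing carbon at nitrogen path, 20.8 kcal/mol, and that on the bromo-bearing carbon at carbon path, 20.8 kcal/mol, are about the same.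

How far has the ring closure come at the two saddle points? By bond order is meant the Wiberg bond order in the IAO basis, by charge the IAO charge, at B3LYP-D3(BJ)/def2-SVP. The transition state is early in both paths. C3-C4 stands at 26% of its change in bond order at the transition state of the bromo-bearing carbon at carbon path, and N5-C7 stands at 27% of its change in bond order. N5-C7 and C3-C4 are about equally far along at the transition state of the bromo-bearing carbon at carbon path. The other path comes next. C3-C7 stands at 25% of its change in bond order at the transition state of the bromo-bearing carbon at nitrogen path, and N5-C4 stands at 29% of its change in bond order. N5-C4 and C3-C7 are about equally far along at the transition state of the bromo-bearing carbon at nitrogen path.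

Back to the two barriers. The barrier in electronic energy above the separated molecules at ωB97M-V/def2-TZVP//B3LYP-D3(BJ)/def2-SVP in the gas phase of the bromo-bearing carbon at carbon path and that of the bromo-bearing carbon at nitrogen path lie 0.0 kcal/mol apart, which counts as about the same. The bromo-bearing carbon at nitrogen path and the bromo-bearing carbon at carbon path lie too close to name a winner.

What do the reacting atoms carry at these saddle points? The charge on C3 at the transition state of the bromo-bearing carbon at nitrogen path, -0.03 e, and that at the transition state of the bromo-bearing carbon at carbon path, -0.02 e, are about the same. The bromine-bearing atom appears as C4 with a charge of -0.21 e at the transition state of the bromo-bearing carbon at nitrogen path, and as C4 with a charge of -0.22 e at the transition state of the bromo-bearing carbon at carbon path. The methyl-bearing atom appears as C7 with a charge of -0.04 e at the transition state of the bromo-bearing carbon at nitrogen path, and as C7 with a charge of -0.04 e at the transition state of the bromo-bearing carbon at carbon path. The end nitrogen appears as N5 with a charge of -0.03 e at the transition state of the bromo-bearing carbon at nitrogen path, and as N5 with a charge of -0.05 e at the transition state of the bromo-bearing carbon at carbon path.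

And the two products? The reaction energy in electronic energy between the separate, relaxed molecules of the two sides at ωB97M-V/def2-TZVP//B3LYP-D3(BJ)/def2-SVP in the gas phase on the bromo-bearing carbon at nitrogen path, -47.3 kcal/mol, and that on the bromo-bearing carbon at carbon path, -47.4 kcal/mol, are about the same.

The barriers can also be read from the energies that came with the optimised structures themselves. The barrier in electronic energy above the separated molecules at B3LYP-D3(BJ)/def2-SVP in the gas phase on the bromo-bearing carbon at nitrogen path, 16.1 kcal/mol, and that on the bromo-bearing carbon at carbon path, 16.3 kcal/mol, are about the same.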